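`C[S:8][O:3][C@@H:4](c1ccc(F)cc1)[C:1]#[CH:6]`

Groups first. C4 carries one hydrogen, a para-fluorophenyl ring, the oxygen O3 and the alkyne carbon C1, and it is drawn as a stereocentre. O3 links C4 to the sulfur S8, and S8 carries a methyl group. The alkyne is terminal: C1 is triple-bonded to C6, and C6 carries one hydrogen. The reaction on its labelled atoms is `C[S:8][O:3][C@@H:4](c1ccc(F)cc1)[C:1]#[CH:6]>>C[S@:8]([CH:6]=[C:1]=[CH:4]c1ccc(F)cc1)=[O:3]`. The step drawn here, read from left to right, is a [2,3]-sigmatropic rearrangement of a propargylic sulfenate to an allenyl sulfoxide.

One bond forms and one breaks. C6-S8 is the new bond, joining the terminal alkyne carbon to sulfur. C4-O3 breaks, which takes the oxygen off the carbon that bears the aromatic ring. The other three bonds change order as drawn: C1-C4 rises to a double bond, O3-S8 rises to a double bond, and C6-C1 drops from a triple to a double bond. At the saddle point the reacting atoms form a ring of five atoms: C4, O3, S8, C6 and C1. The fluorine on the aromatic ring and the methyl group on sulfur stay out of the bond changes.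

New in the product is the allene running from C6 through C1 to C4, with C1 at its centre bearing two double bonds and no substituent. C4 now bears its hydrogen and the aromatic ring, and C6 bears its hydrogen and the sulfur. S8 is a sulfoxide sulfur bearing the methyl group, C6 and O3, and the stereocentre is now drawn at S8.

Both barriers are electronic energies in the gas phase, counted from the reactant at its lowest located minimum, on geometries from B3LYP-D3(BJ)/def2-SVP. Between M06-2X/def2-TZVP and ωB97M-V/def2-TZVP this step's barrier moves by -1.2 kcal/mol: from 23.5 kcal/mol to 22.3 kcal/mol. Its class, 65 steps computed alike, has a median of -1.8 kcal/mol for that change, with eight of ten from -2.5 kcal/mol to -1.5 kcal/mol: this step lies over the upper end of that span. In eight of ten or more of these steps the class's median, added to the barrier at M06-2X/def2-TZVP, gave the barrier at ωB97M-V/def2-TZVP to within 0.7 kcal/mol: on a next step of the class computed alike allow for that much. For this step too the sum came within the allowance: 21.7 kcal/mol, 0.6 kcal/mol from its barrier at ωB97M-V/def2-TZVP; the allowance is the longer of the span's two sides, so a step beyond the span's nearer end can still lie within the allowance; with nothing added the two barriers lie 1.2 kcal/mol apart; this step is itself among the 65 steps counted.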